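`CC[c:11]1[cH:3]cc[c:4]([O:7][CH2:2][CH:9]=[CH2:10])[cH:6]1>>CC[C:11]1=[CH:3]C=C[C:4](=[O:7])[C@@H:6]1[CH2:10][CH:9]=[CH2:2]`

Of the bond between the ether oxygen and the allyl methylene and the new bond between the terminal alkene carbon and the ring carbon beside the ether, which has come furthest at the transition state?

As drawn, the reactant is an allyl aryl ether with an ethyl group on the benzene ring, and the product is a cyclohexadienone that bears the allyl group on a ring carbon next to the carbonyl group. C6-C10 forms and O7-C2 breaks.

In the order reactant end of the path, transition state, product end, the bonds that change have these Wiberg orders (IAO basis, at B3LYP-D3(BJ)/def2-SVP): C6-C10 0.00, 0.34, 0.93; O7-C2 0.95, 0.27, 0.00; C4-O7 1.06, 1.45, 1.78; C2-C9 1.02, 1.52, 1.97; C6-C4 1.38, 1.18, 0.96; C9-C10 1.97, 1.43, 1.03; C11-C6 1.39, 1.25, 1.01; C3-C11 1.42, 1.53, 1.75.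

O7-C2 joins the ether oxygen to the allyl methylene, and C6-C10 links the alkene terminus to the ring carbon lying between the ether carbon and the ethyl-bearing carbon. In the calculation, among the bonds that form or break the one furthest along at the transition state is O7-C2, which breaks, at 72% of its change in bond order; the one least far along is C6-C10, which forms, at 36%.

Over the bonds that form or break (C6-C10 and O7-C2), and not over those that only change their order, the synchronicity at the transition state comes to 0.67; at 1 all of them would have gone through the same share of their change in bond order.

The transition state has a single imaginary frequency of 356i cm-1; of the stretching of the two forming and breaking bonds in that mode C6-C10 makes up the largest share, 54%.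

Atom by atom, the IAO charge, at B3LYP-D3(BJ)/def2-SVP, in e at the reactant end of the path, the transition state, the product end: C6 -0.22, -0.17, -0.16; C4 0.20, 0.28, 0.35; O7 -0.33, -0.46, -0.43; C2 -0.04, -0.16, -0.30; C9 -0.13, -0.16, -0.12; C10 -0.29, -0.20, -0.22; C3 -0.17, -0.17, -0.18; C11 0.03, 0.02, 0.06.

O7 is the ether oxygen that is drawn as the carbonyl oxygen of the product, and C2 is the methylene attached to it that is drawn as the terminal alkene carbon of the product. The computed charges show that on the way to the transition state O7 and C2 have become more negative by 0.13 e and 0.12 e: the two largest such shifts among the labelled atoms.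

The Wiberg orders of an atom's own changing bonds, summed at the reactant end of the path, then at the transition state, then at the product end: O7 (O7-C2 and C4-O7): 2.01, 1.72, 1.78, with a value at the transition state that is neither its lowest nor its highest by as much as 0.10; C2 (O7-C2 and C2-C9): 1.97, 1.79, 1.97, with its lowest value at the transition state.

For the boat-shaped transition state, in which six labelled atoms form a ring that includes O7, the calculation gives a barrier of 43.9 kcal/mol in electronic energy above the reactant at its lowest located minimum at ωB97M-V/def2-TZVP//B3LYP-D3(BJ)/def2-SVP in the gas phase.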